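`O=[C:1]=[C:6](Cl)Cl.CCOC(=O)[C:7]#[C:2]CC`

Two chlorines sit on C6 of the ketene, and C1 next to it carries the oxygen. The alkyne has an ester group on C7 and an ethyl group on C2. The step as drawn is `O=[C:1]=[C:6](Cl)Cl.CCOC(=O)[C:7]#[C:2]CC>>CCOC(=O)[C:7]1=[C:2](CC)[C:6](Cl)(Cl)[C:1]1=O`. The step drawn here, read from left to right, is a [2+2] cycloaddition of a ketene with an alkyne to a cyclobutenone. Two bonds form: C6-C2 and C1-C7. C6-C1 drops to a single bond, and C7-C2, triple on the left, is double on the right. The product holds a four-membered ring.

How high is the saddle point between these two ends, and which of its several numbers deserves the name barrier? To begin with, unless something else is named, barriers are counted from the separated molecules and given in electronic energy, in the gas phase, at ωB97M-V/def2-TZVP//B3LYP-D3(BJ)/def2-SVP. The calculation finds a 13.6 kcal/mol barrier in electronic energy above the separated molecules at ωB97M-V/def2-TZVP//B3LYP-D3(BJ)/def2-SVP in the gas phase.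

What happens as each correction comes in? With zero-point energy the step has a 13.6 kcal/mol barrier in electronic energy with zero-point energy above the separated molecules at ωB97M-V/def2-TZVP//B3LYP-D3(BJ)/def2-SVP in the gas phase. The barrier, counted from the separated molecules, moves by 0.0 kcal/mol when electronic energy with zero-point energy takes the place of electronic energy at B3LYP-D3(BJ)/def2-SVP in the gas phase: the two values count as about the same. Enthalpy comes next, with a 13.5 kcal/mol barrier in enthalpy above the separated molecules at ωB97M-V/def2-TZVP//B3LYP-D3(BJ)/def2-SVP in the gas phase. The barrier, counted from the separated molecules, moves by 0.1 kcal/mol when enthalpy takes the place of electronic energy at B3LYP-D3(BJ)/def2-SVP in the gas phase: the two values count as about the same. The step in free energy shows a 25.8 kcal/mol barrier in free energy (harmonic, 1 atm) above the separated molecules at ωB97M-V/def2-TZVP//B3LYP-D3(BJ)/def2-SVP in the gas phase. The barrier, counted from the separated molecules, rises by 12.2 kcal/mol when free energy (harmonic, 1 atm) takes the place of electronic energy at B3LYP-D3(BJ)/def2-SVP in the gas phase.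

Grimme's treatment of low modes gives each vibration an entropy between that of a harmonic oscillator and that of a free rotor, closer to the rotor the softer the vibration, while zero-point energy and enthalpy stay harmonic. Treated this way, the step has a 27.2 kcal/mol barrier in free energy (low modes after Grimme, 1 atm) above the separated molecules at ωB97M-V/def2-TZVP//B3LYP-D3(BJ)/def2-SVP in the gas phase. What does a change of standard state do? The harmonic count then shows a 23.9 kcal/mol barrier in free energy (harmonic, 1 M) above the separated molecules at ωB97M-V/def2-TZVP//B3LYP-D3(BJ)/def2-SVP in the gas phase. The count with Grimme's low modes shows a 25.3 kcal/mol barrier in free energy (low modes after Grimme, 1 M) above the separated molecules at ωB97M-V/def2-TZVP//B3LYP-D3(BJ)/def2-SVP in the gas phase.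

Where else can the count start? Taking the complex as the zero, the path shows a 19.0 kcal/mol barrier in electronic energy above the complex of the two partners at ωB97M-V/def2-TZVP//B3LYP-D3(BJ)/def2-SVP in the gas phase. From that same complex, the free-energy count comes out as a 19.7 kcal/mol barrier in free energy (harmonic, 1 M) above the complex of the two partners at ωB97M-V/def2-TZVP//B3LYP-D3(BJ)/def2-SVP in the gas phase.

How far apart do the two zeros lie? Counted from the complex of the two partners the barrier in electronic energy at B3LYP-D3(BJ)/def2-SVP in the gas phase is 9.2 kcal/mol higher than counted from the separated molecules. One caution: in a basis of this size each partner borrows the other's basis functions once the two are close, which lowers the complex and the transition state by a few kcal/mol against the separated molecules (basis-set superposition).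

The path ends at the four-membered ring `CCOC(=O)C1=C(CC)C(Cl)(Cl)C1=O`. The step has a -52.9 kcal/mol reaction energy in electronic energy between the minima at the two ends of the path at B3LYP-D3(BJ)/def2-SVP in the gas phase. It also has a -53.5 kcal/mol reaction energy in electronic energy between the minima at the two ends of the path at ωB97M-V/def2-TZVP//B3LYP-D3(BJ)/def2-SVP in the gas phase.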